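In `c1ccc(O[C:7]#[C:3][CH2:5][O:1][CH:9]=[CH2:2])cc1>>c1ccc(O[C:7]([CH2:2][CH:9]=[O:1])=[C:3]=[CH2:5])cc1`, C2-C7 has to be made and O1-C5 has to be broken. As drawn, from left to right, this step is a propargyl Claisen-type [3,3]-sigmatropic rearrangement to an allene.

The reactant `[CH2:2]=[CH:9][O:1][CH2:5][C:3]#[C:7]Oc1ccccc1` is one open chain with a phenyl ring at one end and a vinyl group at the other. The phenyl ring is held through an oxygen atom on C7, and that oxygen stays outside the reacting atoms. C7 carries no hydrogen and is joined by a triple bond to C3. C3 is bonded to C5, a methylene carbon, and C5 is bonded to O1. O1 is bonded to C9, which bears one hydrogen and is double-bonded to C2, the terminal methylene carbon of the vinyl group. The reacting atoms therefore run in a line: C7, C3, C5, O1, C9, C2. The two ends of that line, C7 and C2, share no bond in the reactant.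

The new carbon-carbon bond is C2-C7, and the chain is cut at O1-C5. Four more bonds change order: C9-O1 rises to a double bond, C2-C9 drops to a single bond, C5-C3 rises to a double bond, and the C3-C7 triple bond drops to a double bond. At the saddle point the reacting atoms form a ring of six atoms. The product `[CH2:5]=[C:3]=[C:7]([CH2:2][CH:9]=[O:1])Oc1ccccc1` is an allene with its central carbon at C3 and a methylene end at C5. C7 now bears the phenoxy group and the new side chain, and C9 is an aldehyde carbon.

Electronic energies in the gas phase, barriers from the reactant at its lowest located minimum; both levels on geometries from B3LYP-D3(BJ)/def2-SVP. From B3LYP-D3(BJ)/def2-SVP to ωB97M-V/def2-TZVP this step's barrier goes from 25.6 kcal/mol to 28.8 kcal/mol: by +3.2 kcal/mol. In its class, 112 steps computed alike, the same change comes to +4.7 kcal/mol in the median and to between +4.0 kcal/mol and +6.5 kcal/mol in eight of ten: this step lies under the lower end of that span. For a next step of this class computed alike: add the class's median to the barrier at B3LYP-D3(BJ)/def2-SVP and allow for 1.8 kcal/mol: so near the sum came to the barrier at ωB97M-V/def2-TZVP in eight of ten or more of these steps. Held against this step: the sum, 30.3 kcal/mol, lies 1.5 kcal/mol from the barrier at ωB97M-V/def2-TZVP, 28.8 kcal/mol: inside the allowance.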